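`F[C:5][F:7].CC[C:4]#[C:3]C(F)F`

I start with what sits where. C4 carries an ethyl group. C3 carries a difluoromethyl group. C3 and C4 are joined by a triple bond. C5 stands alone with two fluorines, F7 among them. Here is the step as drawn: `F[C:5][F:7].CC[C:4]#[C:3]C(F)F>>CC[C:4]1=[C:3](C(F)F)[C@:5]1(F)[F:7]`. As drawn, from left to right, this step is an addition of a singlet carbene to an alkyne (a cyclopropene forms).

I count the changes. Two bonds form, C5-C4 and C5-C3, and both end on C5. As drawn, C4-C3 drops to a double bond. The drawn product holds a three-membered ring.

Now I ask what the structures should do. One would expect a sluggish, selective carbene, with the lone pairs of its fluorines feeding its empty orbital. The forecaster reasoned that the difluoromethyl group would make the triple bond poor in electrons. It argued that this would work against the carbene and push the barrier above that of a plain alkyl alkyne. The forecaster reasoned that C3 would be the more electronegative end of the triple bond. It expected the filled pi orbital to weigh more on C3, and it expected the empty carbene orbital to engage C3 preferentially. Positive character should then gather on C4, where the ethyl group could accommodate it. So C5-C3 should change before C5-C4. The forecaster reasoned that two new sigma bonds would replace one pi bond and quench the carbene. It expected a strongly exothermic addition, and the transition state should come early. The path should run in one stage, with no intermediate along the way.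

I go to the calculation now. Barriers are counted from the complex of the two partners; unless something else is named they are given in electronic energy, in the gas phase, at B3LYP-D3(BJ)/def2-SVP. The charges are IAO charges and the bond orders are of Wiberg's kind, in the IAO basis.

I fix on C5, the atom both new bonds share. At 25% of the stretch of the path in which the bonds change the electronic energy at B3LYP-D3(BJ)/def2-SVP in the gas phase is 5.7 kcal/mol above the complex of the two partners, with C5-C4 at 2.19 Å (bond order 0.21), C5-C3 at 2.60 Å (0.18).

Where does the transition state lie? The transition state comes at 37% of the stretch of the path in which the bonds change. On the place of this point, the blind forecast that the transition state would be early holds: judged by how far the bond changes have come at the transition state, 34% on average (under 40% early, over 60% late), the transition state is early; the per cent of the stretch says where it lies on the way, which is another measure.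

How high is the transition state? The calculation gives a 12.4 kcal/mol barrier in electronic energy above the complex of the two partners at ωB97M-V/def2-TZVP//B3LYP-D3(BJ)/def2-SVP in the gas phase. The path itself carries a 6.9 kcal/mol barrier in electronic energy above the complex of the two partners at B3LYP-D3(BJ)/def2-SVP in the gas phase. The blind forecast of 15.0 kcal/mol for the barrier in electronic energy above the complex of the two partners at B3LYP-D3(BJ)/def2-SVP in the gas phase came out 8.1 kcal/mol too high.

Do the two new bonds change together or one after the other? C5-C4 reaches half of its change at 43% of the stretch of the path in which the bonds change, and C5-C3 reaches half of its change at 51% of that stretch. As for the sequence, the blind forecast that C5-C3 would change before C5-C4 along the path has the numbers leaning against it: they put C5-C4 ahead, though not by enough on every measure for a firm call.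

I go back to C5, C4 and C3. At 99% of the stretch of the path in which the bonds change the electronic energy at B3LYP-D3(BJ)/def2-SVP in the gas phase is 22.5 kcal/mol below the complex of the two partners, with C5-C4 at 1.41 Å (bond order 1.04), C5-C3 at 1.66 Å (0.85).

At 99% of that stretch the path is not yet at its end: the energy there lies 31.0 kcal/mol above the minimum at the product end of the path. This step has a reaction energy in electronic energy between the minima at the two ends of the path at B3LYP-D3(BJ)/def2-SVP in the gas phase that comes to -53.5 kcal/mol.

What shape does the whole path have? The blind forecast that the path would run in one stage holds: the path runs in one stage.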